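Question: what happens, bond by bond, in the step `O=[C:9]=[C:7](F)F.C1COC([C:6]#[CH:5])O1>>O=[C:9]1[C:7](F)(F)[C:6](C2OCCO2)=[CH:5]1`, and how high is its barrier?

Answer: C7-C6 and C9-C5 have to form. C7-C9, double on the left, drops to a single bond. C5-C6, triple as drawn on the left, stands double on the right. As drawn, from left to right, this step is a [2+2] cycloaddition of a ketene with an alkyne to a cyclobutenone. Partner A is `O=[C:9]=[C:7](F)F`, which bears C7 and C9, and partner B is `[CH:5]#[C:6]C1OCCO1`, which bears C5 and C6. C7 bears two fluorine atoms, and C9 bears the oxygen atom. C6 carries the ring with its two oxygen atoms, and C5 carries a hydrogen atom.

Three questions are open. In which direction do the frontier orbitals of the partners lie closest? Which of the new bonds comes first? Where between the two ends of the path does the saddle point lie?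

On the orbitals, the gap from the HOMO of partner A to the LUMO of partner B at B3LYP-D3(BJ)/def2-SVP, 7.2 eV, is larger than the gap from the HOMO of partner B to the LUMO of partner A at B3LYP-D3(BJ)/def2-SVP, 4.6 eV.

By bond order is meant the Wiberg bond order in the IAO basis, by charge the IAO charge, at B3LYP-D3(BJ)/def2-SVP. The optimised saddle point has C7-C6 at 2.77 Å and C9-C5 at 1.97 Å at the transition state. Its forming bonds carry a C7-C6 bond order of 0.08 and a C9-C5 bond order of 0.34, and its drawn multiple bonds carry a C7-C9 bond order of 1.49 and a C5-C6 bond order of 2.48. On the way there, C7-C6 stands at 8% of its change in bond order, and C9-C5 stands at 33% of its change in bond order. Along the path C9-C5 changes before C7-C6. The path runs in two stages through a single transition state, with no minimum between them. The saddle point is early, and the two forming bonds have made 21% of their change in bond order on average at the transition state.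

Does charge shift on the two ends of the bond C9-C5? The calculation has C9 with a charge of 0.32 e at the reactant end of the path, then C9 with a charge of 0.25 e at the transition state. At the other end stands C5 with a charge of -0.20 e at the reactant end of the path, then C5 with a charge of -0.16 e at the transition state.

How high is the saddle point, and where does the step end? Unless the sentence names something else, read every energy as electronic energy at ωB97M-V/def2-TZVP on geometries from B3LYP-D3(BJ)/def2-SVP in the gas phase and every barrier as measured from the complex of the two partners. The calculation gives a barrier of 10.3 kcal/mol above the complex of the two partners, in electronic energy at ωB97M-V/def2-TZVP//B3LYP-D3(BJ)/def2-SVP in the gas phase. The product end of the step comes with a reaction energy of -70.6 kcal/mol between the minima at the two ends of the path, in electronic energy at ωB97M-V/def2-TZVP//B3LYP-D3(BJ)/def2-SVP in the gas phase.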